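Here is the bromo reaction as drawn: `Br[C:9]([CH:1]=[CH2:3])=[CH2:8].FC(F)[CH:6]=[O:4]>>FC(F)[C@@H:6]1[CH2:3][CH:1]=[C:9](Br)[CH2:8][O:4]1`. The bromine sits on C9, the inner diene carbon bonded to C1 and C8, and the aldehyde carbon C6 carries the difluoromethyl group. The formyl member swaps that bromine for a formyl group on the same carbon and leaves everything else alone: `O=C[C:9]([CH:1]=[CH2:3])=[CH2:8].FC(F)[CH:6]=[O:4]>>O=C[C:9]1=[CH:1][CH2:3][C@@H:6](C(F)F)[O:4][CH2:8]1`. Two bonds form, C3-C6 and C8-O4, and they close a six-membered ring. C1-C9 rises to a double bond, while C9-C8, C3-C1 and C6-O4 each drop to a single bond. The varied group stands on an atom that forms no new bond, right next to C8, which does.

The forecaster reasoned that the two fluorines would pull density out of the carbonyl and that donation from the diene into it would drive the reaction. Anything that drains the diene should then raise the barrier. The forecaster thought that bromine would leave its diene reasonably electron-rich. A formyl group should drain its diene strongly and should also stabilise the conjugated reactant, which the forecaster mistakenly thought would have to give up that conjugation as the ring closes; the formyl group in fact stays conjugated, with the new C1-C9 double bond. The forecaster judged that this mismatch of two electron-poor partners would outweigh a polarity bonus for oxygen reaching C8 in the formyl member. The forecaster concluded that the bromo member would have the lower barrier, and that a definite gap would separate the two.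

Unless something else is named, an energy here is an electronic energy at ωB97M-V/def2-TZVP on geometries from B3LYP-D3(BJ)/def2-SVP in the gas phase and a barrier is counted from the separated molecules. The blind forecast that the bromo member would have the lower barrier does not hold: the barrier in electronic energy above the separated molecules at ωB97M-V/def2-TZVP//B3LYP-D3(BJ)/def2-SVP in the gas phase for the bromo member, 21.3 kcal/mol, is higher than that for the formyl member, 17.0 kcal/mol. On the size of the gap, the blind forecast of 3.0 kcal/mol for the gap by which the bromo member would lie below the other, both barriers taken in electronic energy above the separated molecules at ωB97M-V/def2-TZVP//B3LYP-D3(BJ)/def2-SVP in the gas phase, came out 7.3 kcal/mol too large. Put as one figure, the barrier in electronic energy above the separated molecules at ωB97M-V/def2-TZVP//B3LYP-D3(BJ)/def2-SVP in the gas phase of the formyl member lies 4.3 kcal/mol below that of the bromo member.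

Now the two transition states, one new bond at a time. The group on C9 stands next to C8, and the bond to look at is the one closing at that carbon. C8-O4 at the transition state of the bromo member, 2.05 Å, is longer than that bond at the transition state of the formyl member, 2.01 Å. Then comes the other end of the diene. C3-C6 at the transition state of the bromo member, 2.09 Å, is shorter than that bond at the transition state of the formyl member, 2.13 Å.

The bond orders are of Wiberg's kind, in the IAO basis, at B3LYP-D3(BJ)/def2-SVP. Taking the two new bonds as a pair, the mean share of their change in bond order that the two forming bonds have made at the transition state of the bromo member, 39%, and that at the transition state of the formyl member, 39%, are about the same. The transition state is early in both members. On how evenly they change, the synchronicity at the transition state of the bromo member, 0.89, is smaller than that at the transition state of the formyl member, 0.95.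

At the product end of the step, the reaction energy in electronic energy between the separate, relaxed molecules of the two sides at ωB97M-V/def2-TZVP//B3LYP-D3(BJ)/def2-SVP in the gas phase for the bromo member, -34.6 kcal/mol, is higher than that for the formyl member, -37.6 kcal/mol. The two barriers can also be read with the method that supplied the geometries, where the barrier in electronic energy above the separated molecules at B3LYP-D3(BJ)/def2-SVP in the gas phase for the formyl member, 10.4 kcal/mol, is lower than that for the bromo member, 14.4 kcal/mol.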